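Look at `C[C:3](C)=[CH2:2].C[CH2:4][NH:7]O>>C/[CH:4]=[N:7]/O.C[CH:3](C)[CH3:2]` and at what sits on the reacting atoms: C3 carries two methyl groups, C2 is a methylene end, C4 has a methyl group and two hydrogens, one of them H4, and N7 has a hydroxyl group and the hydrogen H7. This step is classed by the bonds that change in it: two carbon-hydrogen bonds form, a carbon-hydrogen bond breaks, a hydrogen-nitrogen bond breaks, a carbon-nitrogen single bond becomes a double bond and a carbon-carbon double bond becomes a single bond; the other members are steps that start from two molecules, taken from a public data set and computed anew, that share this pattern. Of a structure only the changing bonds, and which of them have an atom in common, decide on membership; 10 non-hydrogen atoms is the largest member's size. What are the two molecules? The first is isobutene, and C3-C2 is its double bond. The second is ethylhydroxylamine, with C4 as the methylene carbon of the ethyl group, bonded to N7. Where does each hydrogen go? You can trace H4 from C4 to C3: H4-C4 breaks and C3-H4 forms. You can trace H7 from N7 to C2: H7-N7 breaks and C2-H7 forms. C3-C2 drops to a single bond, and C4-N7 rises to a double bond. Does a bond form between the carbon skeletons of the two molecules? None does. At the saddle point, C3, H4, C4, N7, H7 and C2 form a ring of six atoms. What do you have at the end? You have acetaldehyde oxime, where C4 bears one hydrogen, and isobutane, where C3 bears a hydrogen and C2 has become a methyl group. Counted from the separated molecules: electronic energies, gas phase, geometries from B3LYP-D3(BJ)/def2-SVP throughout. At B3LYP/def2-SVP this step's barrier is 37.0 kcal/mol, at B3LYP-D3(BJ)/def2-SVP 30.2 kcal/mol: a move by -6.8 kcal/mol. The class's own record, 62 steps computed alike: a median move of -5.6 kcal/mol, eight of ten from -6.9 kcal/mol to -4.6 kcal/mol: this step lies inside that span. For a next step computed alike expect the barrier at B3LYP-D3(BJ)/def2-SVP within 1.3 kcal/mol of its barrier at B3LYP/def2-SVP plus the class's median: eight of ten or more of the counted steps lay inside. Left as it stands, this step's 37.0 kcal/mol at B3LYP/def2-SVP lies 6.8 kcal/mol from its barrier at B3LYP-D3(BJ)/def2-SVP; with the median added the sum reads 31.4 kcal/mol and misses by 1.2 kcal/mol: within the allowance. This step is itself among the 62 steps counted.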